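Which bonds have to be made and broken in `O=[N+]([O-])c1cccc(C[CH2:6][C:8](=O)[CH:2]=[N+:3]=[N-:5])c1>>[N:5]#[N:3].O=[N+]([O-])c1cccc(C[CH2:6][CH:2]=[C:8]=O)c1`? C6-C2 forms, while C6-C8 and C2-N3 break.

As drawn, from left to right, this step is a Wolff rearrangement.

What is the molecule on the left? It is a diazoketone with an open chain. C2 carries one hydrogen and is bonded to C8 and to N3. N3 and N5 bear the formal plus and minus charges of the diazo group. C8 is the carbonyl carbon, and its three neighbours are its oxygen, C2 and C6. C6 is a methylene carbon, and a further methylene joins it to a benzene ring. That ring has a nitro group meta to the chain.

What stands on the right? There are two molecules: dinitrogen, made of N3 and N5, and a ketene that carries the same nitro-substituted ring on its chain.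

How do the reacting atoms differ between the two sides? C6 passes from C8 to C2. N3 leaves C2, and N3-N5, drawn double on the left, is a triple bond in dinitrogen, which bears no formal charges. C8-C2 rises to a double bond. C8 now has two neighbours, its oxygen and C2, with a double bond to each. C2 is bonded to C8, C6 and its hydrogen.

What is the order of the carbons along the chain? On the left it runs from the ring through the further methylene and C6 to C8 and then C2. On the right it runs from the ring through the further methylene and C6 to C2 and then C8.

By reaction energy is meant the difference between the separate, relaxed molecules of the two sides; electronic energies in the gas phase are used throughout; both levels are run on one set of geometries, from B3LYP-D3(BJ)/def2-SVP.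

At B3LYP-D3(BJ)/def2-SVP this step's reaction energy is -20.5 kcal/mol; at B3LYP-D3(BJ)/def2-TZVP it is -26.4 kcal/mol; that is a shift of -5.9 kcal/mol.

In this class, with 110 steps counted, the median shift is -5.9 kcal/mol and eight of ten fall between -6.4 kcal/mol and -5.3 kcal/mol; this step, one of those counted, lies inside that span.

For a further step of this class, its reaction energy at B3LYP-D3(BJ)/def2-SVP less 5.9 kcal/mol stands for the one at B3LYP-D3(BJ)/def2-TZVP, usually to within 0.6 kcal/mol, as far as that span reaches from the median; the margin tells how well the one level can stand in for the other in this class, not how accurate either is.

On this step -20.5 kcal/mol less 5.9 kcal/mol gives -26.4 kcal/mol, which is the value computed at B3LYP-D3(BJ)/def2-TZVP to the tenth.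

How often such an estimate holds was counted on some computed cases of the class; for further cases it may hold less often.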